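`C[N@+:8](Cc1ccccc1)([CH2:3][C:4]#[CH:5])[O-:7]`

A: Start with the structures. N8 carries a positive formal charge and four groups: a methyl group, a benzyl group, the negatively charged oxygen O7 and the methylene carbon C3. C3 is bonded to C4, C4 and C5 share a triple bond, and C5 is the terminal carbon with its one hydrogen.

B: And what does the step do to them?

A: The reaction as drawn is `C[N@+:8](Cc1ccccc1)([CH2:3][C:4]#[CH:5])[O-:7]>>C[N:8](Cc1ccccc1)[O:7][CH:5]=[C:4]=[CH2:3]`.

B: Name it, then go through the bonds.

A: As drawn, from left to right, this step is a [2,3] shift of propargylamine N-oxides to O-allenyl hydroxylamines. C5-O7 forms and C3-N8 breaks. C4-C3 rises to a double bond, and C5-C4 goes from triple to double as drawn. The methyl and benzyl groups stay on N8, and O7 stays on that nitrogen too. The three-carbon chain changes its point of attachment: it is joined through C3 to nitrogen in the reactant and through C5 to oxygen in the product. The product carries no formal charges.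

B: How high is the saddle point between these two structures, and from where do we count?

A: For what comes, energies are given in electronic energy at ωB97M-V/def2-TZVP//B3LYP-D3(BJ)/def2-SVP in the gas phase, unless something else is named, and a barrier is counted from the reactant at its lowest located minimum. In the calculation this step has a barrier of 26.0 kcal/mol at ωB97M-V/def2-TZVP//B3LYP-D3(BJ)/def2-SVP in the gas phase, in electronic energy, above the reactant at its lowest located minimum.

B: Is there a second starting point for the count?

A: Yes, the minimum at the reactant end of the path is one of its own. From there the same saddle point has a barrier of 22.5 kcal/mol at ωB97M-V/def2-TZVP//B3LYP-D3(BJ)/def2-SVP in the gas phase, in electronic energy, above the minimum at the reactant end of the path.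

B: What do other levels make of the same geometries?

A: One set of structures, the saddle point and the minima on both sides as optimised at B3LYP-D3(BJ)/def2-SVP, gives a barrier in electronic energy above the reactant at its lowest located minimum in the gas phase of 17.2 kcal/mol at B3LYP-D3(BJ)/def2-SVP, 28.1 kcal/mol at M06-2X/6-311+G(d,p), 22.5 kcal/mol at ωB97X-D/def2-SVP and 26.0 kcal/mol at ωB97M-V/def2-TZVP.

B: And the shifts from the level of the geometries themselves?

A: Set against B3LYP-D3(BJ)/def2-SVP, M06-2X/6-311+G(d,p)//B3LYP-D3(BJ)/def2-SVP raises the barrier, counted from the reactant at its lowest located minimum, by 10.9 kcal/mol, both in electronic energy in the gas phase. Next, set against B3LYP-D3(BJ)/def2-SVP, ωB97X-D/def2-SVP//B3LYP-D3(BJ)/def2-SVP raises the barrier, counted from the reactant at its lowest located minimum, by 5.3 kcal/mol, both in electronic energy in the gas phase.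

B: Now the continuum solvents. What happens to the barrier in the first one?

A: Going from the gas phase to a conductor-like polarizable continuum model of acetonitrile at B3LYP-D3(BJ)/def2-SVP, in electronic energy, raises the barrier, counted from the reactant at its lowest located minimum, by 2.6 kcal/mol. With the second model, going from the gas phase to the SMD (solvation model based on density) continuum model of acetonitrile at B3LYP-D3(BJ)/def2-SVP, in electronic energy, raises the barrier, counted from the reactant at its lowest located minimum, by 1.1 kcal/mol.

B: And in the other solvent?

A: Going from the gas phase to a conductor-like polarizable continuum model of toluene at B3LYP-D3(BJ)/def2-SVP, in electronic energy, raises the barrier, counted from the reactant at its lowest located minimum, by 1.5 kcal/mol. With the second model, going from the gas phase to the SMD (solvation model based on density) continuum model of toluene at B3LYP-D3(BJ)/def2-SVP, in electronic energy, moves the barrier, counted from the reactant at its lowest located minimum, by 0.5 kcal/mol, which counts as about the same.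

B: Where does the step lead?

A: The path has a reaction energy of -21.4 kcal/mol at B3LYP-D3(BJ)/def2-SVP in the gas phase, in electronic energy, between the minima at the two ends of the path. It also has a reaction energy of -15.3 kcal/mol at ωB97M-V/def2-TZVP//B3LYP-D3(BJ)/def2-SVP in the gas phase, in electronic energy, between the minima at the two ends of the path.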